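`CC[C:9](=[O:2])/[C:8](C(F)(F)F)=[C:6](/C)[O:1][C:3](C)=O>>CC/[C:9]([O:2][C:3](C)=O)=[C:8](\C(F)(F)F)[C:6](C)=[O:1]`

`CCO/[C:8]([C:9](CC)=[O:2])=[C:6](\C)[O:1][C:3](C)=O>>CCO/[C:8](=[C:9](\CC)[O:2][C:3](C)=O)[C:6](C)=[O:1]`

Read from left to right, both reactions drawn here are of one class: each is a 1,5-shift of an acyl group between the two oxygens of an enol ester of a 1,3-dicarbonyl compound.

Both reactions use the same reacting atoms. In the trifluoromethyl member and the ethoxy member alike, the reactant is an open-chain molecule with a ketone and an enol acetate joined through C8. The ketone carbon C9 bears an ethyl group and a double bond to O2. The enol carbon C6 bears a methyl group, a double bond to C8 and a single bond to O1, and O1 carries the acetyl group through its carbonyl carbon C3. In both reactions O2-C3 forms and O1-C3 breaks. Along the chain, C9-C8 rises to a double bond, C6-O1 rises to a double bond, O2-C9 drops to a single bond and C8-C6 drops to a single bond. The one group that differs stands on C8: the trifluoromethyl member has a trifluoromethyl group there, bound through its carbon, and the ethoxy member has an ethoxy group, bound through its oxygen. C8 is bonded to C9 and C6, the carbons that carry O2 and O1. It holds neither of the bonds that form or break, and the group therefore sits next to the two oxygen-bearing carbons. Each product is an isomer of its reactant: C6 and O1 now make up a methyl ketone, and C9 is an enol acetate carbon that bears the ethyl group and O2 and is double-bonded to C8, which carries the group that differs.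

The kind of energy and the level stay the same throughout: electronic energy, at B3LYP-D3(BJ)/def2-SVP; the two barriers have the same kind of zero: the reactant at its lowest located minimum; both media use one set of geometries, optimised in the gas phase; no lower barrier is named where the two lie within 1.0 kcal/mol.

For the trifluoromethyl member the barrier in the gas phase is 10.1 kcal/mol, for the ethoxy member it is 14.0 kcal/mol; the trifluoromethyl member's is the lower by 3.9 kcal/mol.

In a conductor-like polarizable continuum model of toluene, the trifluoromethyl member has a barrier of 10.2 kcal/mol and the ethoxy member one of 14.3 kcal/mol; the gap is 4.1 kcal/mol, and the lower barrier is the trifluoromethyl member's.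

Going from the gas phase to the conductor-like model of toluene, the barrier of the trifluoromethyl member moves by +0.1 kcal/mol, that of the ethoxy member by +0.3 kcal/mol; with its sign, as the ethoxy member's barrier less the trifluoromethyl member's, the gap reads +3.9 kcal/mol and then +4.1 kcal/mol: a move of 0.2 kcal/mol.

Across 311 counted pairs of 235 reactions in this class, the sizes of the moves have these medians: 0.3 kcal/mol for a barrier, 0.2 kcal/mol for a gap; for eight of ten gaps the move is 0.5 kcal/mol or less; among the 175 pairs with a called gap in the gas phase the order is the same in the conductor-like model of toluene for 158, the other way round for none and too close to call for 17; the count takes in this pair too.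

Where a further pair of the class comes in, the gap in the gas phase stands for the gap in the conductor-like model of toluene, give or take 0.5 kcal/mol in eight cases of ten; the barriers themselves move somewhat further: 0.3 kcal/mol in the median against 0.2 kcal/mol, less than twice as far; the 0.5 kcal/mol comes from the spread of the gaps' moves and says nothing of the error of the continuum model.

This pair's gap moves by 0.2 kcal/mol, within the allowance of 0.5 kcal/mol; the pair's order holds: the trifluoromethyl member has the lower barrier in the gas phase and in the conductor-like model of toluene.

How often such an estimate holds was counted on some computed cases of the class; for further cases it may hold less often.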